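In `[F:3][C:6][F:1].FC(F)(F)[C:7]#[C:8]Oc1ccccc1>>FC(F)(F)[C:7]1=[C:8](Oc2ccccc2)[C@@:6]1([F:3])[F:1]`, two bonds have to be made, C6-C7 and C6-C8, and none of the drawn connections between atoms has to be broken. As drawn, from left to right, this step is an addition of a singlet carbene to an alkyne (a cyclopropene forms).

The left side holds two separate molecules. One is difluorocarbene, a lone carbon C6 that carries the fluorine atoms F1 and F3 and has two bonds in the drawing. The other is an alkyne whose triple bond joins C7 and C8. At C7 stands a trifluoromethyl group, attached through its carbon. At C8 stands a phenoxy group, attached through its oxygen atom, with the benzene ring on the far side of that oxygen. The alkyne is unsymmetrical as drawn, with a different group at each of its two carbons, and the carbene is the one partner that bonds to both of them.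

The right side holds one molecule, a cyclopropene, in which C6, C7 and C8 make up a three-membered ring. C6-C7 and C6-C8 are the new bonds of that ring, and each of them starts from the same atom, C6, which has four bonds on this side. C7-C8 is triple on the left and is drawn as a double bond on the right, and it is the ring's one unsaturated edge. Neither side of the drawing carries a formal charge.

The class is one in which two molecules become one; a single level serves throughout, B3LYP-D3(BJ)/def2-SVP in the gas phase, for geometries and harmonic frequencies too; each reaction energy is the difference between the separate, relaxed molecules of the two sides: what the product side has, less what the reactant side has; each species counts as an ideal gas at 1 atm, 298.15 K. In electronic energy the reaction energy is -62.5 kcal/mol, in free energy -45.6 kcal/mol: this step's correction comes to +16.9 kcal/mol. By itself the entropy term is +14.0 kcal/mol: of two molecules' translation and rotation only one molecule's is left in the product; zero-point energy and thermal enthalpy make up the other +2.9 kcal/mol of the correction. Whatever the class, over 22,021 computed steps in which two molecules become one, the largest with 28 non-hydrogen atoms, the corrections have their median at +18.1 kcal/mol; +16.1 kcal/mol to +19.7 kcal/mol holds four in five; for a step whose class is not counted, that gives: electronic reaction energy plus 18.1 kcal/mol, margin 2.0 kcal/mol. That count is mostly of cycloadditions, though, and a whole class of any kind can lie outside its margin, often at about 15 kcal/mol. In this one class 239 steps are counted: median correction +16.0 kcal/mol, four fifths of them between +15.2 kcal/mol and +16.9 kcal/mol; this step's own correction lies at the upper end of that range. With the class known, add 16.0 kcal/mol to a further step's electronic reaction energy to get the one in free energy, with a margin of 0.9 kcal/mol, that range's farthest reach from its median; the two margins come from how far the corrections scatter; the error of the level itself is in neither. This step by the coarser rule: -44.4 kcal/mol, against -45.6 kcal/mol from the calculation, a gap of 1.2 kcal/mol, inside that rule's margin of 2.0 kcal/mol. Worked with the class's median, -62.5 kcal/mol plus 16.0 kcal/mol comes to -46.5 kcal/mol, 0.9 kcal/mol from the computed -45.6 kcal/mol, inside the class's margin of 0.9 kcal/mol; of the two the class's rule lands nearer. With the geometries unchanged, a better level, ωB97M-V/def2-TZVP, gives this step an electronic reaction energy of -56.5 kcal/mol.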